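Question: how does one hydroxyl group of `C[C:5]1=[N:8][O:3][C:7](O)([OH:1])C1` travel from C7 to C5, where on the way does the transition state lie, and how high is the barrier?

Begin at the reactant end of the path, with every bond as drawn. The labelled structure is `C[C:5]1=[N:8][O:3][C:7](O)([OH:1])C1`. It is a ring of five atoms. Going round it, C5 carries a methyl group and is drawn with a double bond to N8. N8 is bonded to O3, and O3 is bonded to C7. C7 bears two hydroxyl groups, one of them with the oxygen O1. An unlabelled methylene group joins C7 back to C5 and closes the ring.

The product is `C[C@@:5]1([OH:1])C[C-:7](O)[O+:3]=[N:8]1`. Here O1 stands on C5 beside the methyl group, and C7 keeps a single hydroxyl group. The drawing puts a negative formal charge on C7 and a positive one on O3, and it moves the double bond to the pair of O3 and N8. Two bonds change as drawn. C5-O1 forms. C7-O1 breaks. The five-membered ring itself stays closed throughout, and the reacting atoms form a ring of four atoms in the transition state.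

Three things are open. How long are the two bonds to O1 at points along the way? Where does the transition state lie? How high does the energy stand at the top?

Two conventions are needed for the answer. For the energies, the level is B3LYP-D3(BJ)/def2-SVP in the gas phase and the energies are given in electronic energy, unless something else is named; a barrier is counted from the minimum at the reactant end of the path. For the bonds, by bond order is meant the Wiberg bond order in the IAO basis, by charge the IAO charge.

Now follow O1. The thing to look at is its distance to the carbon that it leaves and to the carbon that it is going to. The calculation gives a point near the start of the stretch: 26% into the stretch of the path in which the bonds change, the electronic energy at B3LYP-D3(BJ)/def2-SVP in the gas phase stands at 41.5 kcal/mol above the minimum at the reactant end of the path; C5-O1 is 2.28 Å long (bond order 0.06), C7-O1 is 1.77 Å long (0.68).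

Where is the top of the path? According to the calculation, the transition state lies at 67% of the stretch of the path in which the bonds change. As for its character, judged by how far the bond changes have come, the transition state is late.

How does each of the two bonds to O1 progress? The calculation finds that C7-O1 is half changed at 44% of the stretch of the path in which the bonds change, and that C5-O1 is half changed at 68% of that stretch.

Next, look at the same two distances on the product side of the transition state, again with the energy beside them. There the calculation gives the following: 76% into the stretch of the path in which the bonds change, the electronic energy at B3LYP-D3(BJ)/def2-SVP in the gas phase stands at 61.7 kcal/mol above the minimum at the reactant end of the path; C5-O1 is 1.77 Å long (bond order 0.55), C7-O1 is 2.26 Å long (0.16).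

Does the path pause anywhere between the two ends? By the calculation, the path runs in one stage.

What remains is the height of the top. For the shift of the hydroxyl group the calculation gives a barrier of 62.8 kcal/mol in electronic energy above the minimum at the reactant end of the path at B3LYP-D3(BJ)/def2-SVP in the gas phase. With the energy taken again on the same geometries, it gives a barrier of 63.5 kcal/mol in electronic energy above the minimum at the reactant end of the path at ωB97M-V/def2-TZVP//B3LYP-D3(BJ)/def2-SVP in the gas phase.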